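`CC(C)C[C:8]1=[C:1](C)[CH2:9][N:2]=[N:4][CH2:6]1`

Two alkyl groups sit on the carbon-carbon double bond of the ring, a methyl group on C1 and an isobutyl group on C8, in the reaction `CC(C)C[C:8]1=[C:1](C)[CH2:9][N:2]=[N:4][CH2:6]1>>CC(C)C[C:8]([C:1](C)=[CH2:9])=[CH2:6].[N:4]#[N:2]`. Walk round the reactant `C[C:1]1=[C:8](CC(C)C)[CH2:6][N:4]=[N:2][CH2:9]1` and the ring has six members: C8, C1, C9, N2, N4, C6, and back to C8. That makes four carbons and two nitrogens. The two nitrogens, N2 and N4, are joined to each other by a double bond, and neither carries a substituent or a hydrogen. C9 and C6 are plain methylene carbons. C9 is bonded to N2 and to C1, and C6 is bonded to N4 and to C8, so the methyl group stands next to C9 and the isobutyl group stands next to C6. The isobutyl group reaches C8 through its own methylene, and beyond that methylene comes a carbon with two methyl groups on it. Nothing but hydrogen sits on C6 or C9.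

As drawn, from left to right, this step is a retro-Diels-Alder loss of dinitrogen from a 3,6-dihydropyridazine to a diene.

Now I go through the drawing bond by bond, the way I would check any arrow-pushing scheme in my notebook. Two bonds break, C6-N4 and C9-N2, and both are carbon-nitrogen single bonds of the ring. That opens the ring and frees both nitrogens from carbon, so one molecule becomes two: the diene `[CH2:9]=[C:1](C)[C:8](=[CH2:6])CC(C)C` and dinitrogen `[N:4]#[N:2]`. Between the two nitrogens, N2-N4 rises to a triple bond. On the carbon side, C6-C8 rises to a double bond, C1-C9 rises to a double bond, and C8-C1 drops to a single bond. No new link between atoms appears in the drawing: every carbon-carbon connection of the diene is already there in the ring, and what differs is its order. In the diene, C8 and C1 are the two inner carbons, and C6 and C9 are the two methylene ends, each with nothing but hydrogen on it. The methyl group stays on C1 and the isobutyl group stays on C8, so the two groups end up on neighbouring inner carbons of the diene.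

How far a bond has come means the share that it has made of its change in Wiberg bond order between the path's two ends; energies are electronic, at B3LYP-D3(BJ)/def2-SVP, in the gas phase, counted from the minimum at the reactant end of the path. 11.6 kcal/mol is the barrier, -31.0 kcal/mol the reaction energy. At the saddle point C6-N4 measures 1.84 Å (bond order 0.58) and C9-N2 measures 1.84 Å (bond order 0.59). At the saddle point the two breaking bonds have come 39% of their way on the mean; its class, 274 steps computed alike, has a median of 38%, with eight of ten from 35% to 41%: this step lies inside that span. Halved at the median of their reaction energies, -31.5 kcal/mol, these steps show a median of 38% at the saddle points of the more downhill half and of 39% in the other half: within a point of each other: in this class the two halves do not part; this step is of the less downhill half. From class to class: of the 87 classes computed alike, the third whose median reaction energies are the most downhill (-107.9 kcal/mol to -31.5 kcal/mol) has its classes' saddle points at a median of 27%, the middle third 39%, the third at the uphill end (-9.5 kcal/mol to +39.7 kcal/mol) 51%; this step's class, at -31.5 kcal/mol, is of the first third; for related steps textbooks know this direction, the more downhill the earlier the saddle point, as the Hammond postulate. In this step's class the bonds have come within 3 points of the class's median in eight of ten or more of the steps: so much to allow for on a next step of the class. This step's reaction energy is better taken from ωB97M-V/def2-TZVP, which on the same geometries gives -36.3 kcal/mol. At ωB97M-V/def2-TZVP the median reaction energy for this step's class would be about -36 kcal/mol in place of -31.5 kcal/mol.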